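A: Take the step as drawn: `C[C:5]1=[C:1](C2CCCC2)[O:8][C:6](=[O:10])[C:7]1=[O:9]>>C[C:5]([C:1](C1CCCC1)=[O:8])=[C:7]=[O:9].[C-:6]#[O+:10]`. A methyl group sits on C5 and a cyclopentyl group on C1, the two ends of the ring double bond.

B: The heterocycle of the reactant has five ring atoms. O8 links C1 to C6, C7 links C6 to C5, and C6 and C7 each carry a carbonyl oxygen, O10 and O9.

A: The step drawn here, read from left to right, is a loss of carbon monoxide from a furan-2,3-dione to an alpha-oxoketene.

B: Reading the two sides, O8-C6 and C6-C7 break, and those are the two bonds marked for breaking. C6 has only O8, C7 and O10 as neighbours, so it leaves with O10 as carbon monoxide.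

A: The remaining chain runs from O8 through C1 and C5 to C7 and O9. In the drawing C5-C1 drops to a single bond, O8-C1 rises to a double bond, and C7-C5 rises to a double bond, while in the departing carbon monoxide C6-O10 rises to a triple bond. The methyl group stays on C5, and the cyclopentyl group stays on C1, now beside a ketone carbonyl. C7 and O9 form the ketene end.

B: Then we need the path itself. Fix the terms for it.

A: The level is B3LYP-D3(BJ)/def2-SVP in the gas phase and the energies are given in electronic energy, unless something else is named; a barrier is counted from the minimum at the reactant end of the path. The bond orders are of Wiberg's kind, in the IAO basis and the charges are IAO charges.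

B: Where does the transition state lie?

A: The transition state lies at 52% of the stretch of the path in which the bonds change, and judged by how far the bond changes have come, the transition state is late. The path has a single stage.

B: How do O8-C6 and C6-C7 stand at this part of the path?

A: At 51% of the stretch of the path in which the bonds change the electronic energy at B3LYP-D3(BJ)/def2-SVP in the gas phase is 32.2 kcal/mol above the minimum at the reactant end of the path, with O8-C6 at 2.10 Å (bond order 0.23), C6-C7 at 2.12 Å (0.33).

B: How high is the barrier?

A: The calculation gives the step a barrier in electronic energy above the minimum at the reactant end of the path at B3LYP-D3(BJ)/def2-SVP in the gas phase that comes to 32.2 kcal/mol. Beside it stands a barrier in electronic energy above the minimum at the reactant end of the path at ωB97M-V/def2-TZVP//B3LYP-D3(BJ)/def2-SVP in the gas phase that comes to 32.1 kcal/mol.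

B: Do O8-C6 and C6-C7 change together or one after the other?

A: Along the path O8-C6 changes before C6-C7. O8-C6 is half changed at 26% of the stretch of the path in which the bonds change, and C6-C7 is half changed at 42% of that stretch.

B: Next look again at the two bonds to C6.

A: At 74% of the stretch of the path in which the bonds change the electronic energy at B3LYP-D3(BJ)/def2-SVP in the gas phase is 30.5 kcal/mol above the minimum at the reactant end of the path, with O8-C6 at 2.31 Å (bond order 0.12), C6-C7 at 2.43 Å (0.12). The point at 74% of that stretch is not the path's end: its energy stands 9.2 kcal/mol above the minimum at the product end of the path. The step comes with a 21.3 kcal/mol reaction energy in electronic energy between the minima at the two ends of the path at B3LYP-D3(BJ)/def2-SVP in the gas phase.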